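How far does the barrier of this one step differ from one level of theory to the next?

The ring in which the bonds change has five atoms at the saddle point of `C1CC1[N+:3](=[CH2:5])[O-:6].CCOC[C:1]#[CH:2]>>CCOC[C:1]1=[CH:2][CH2:5][N:3](C2CC2)[O:6]1`: C5, N3, O6, C1 and C2. The step drawn here, read from left to right, is a 1,3-dipolar cycloaddition of a nitrone to an alkyne. In the drawn nitrone, N3 carries the positive formal charge and the cyclopropyl ring, O6 carries the negative formal charge, and C5 is a methylene end doubly bonded to N3. In the alkyne, C2 is the terminal carbon with its hydrogen, and C1 bears the methylene group that leads on to the ethoxy group. Two bonds form: C5-C2 and O6-C1. C5-N3 drops to a single bond, and C2-C1 drops to a double bond. The oxygen end of the nitrone thus meets the substituted alkyne carbon, and the methylene end meets the terminal one.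

The saddle point and the minima on both sides were optimised at B3LYP-D3(BJ)/def2-SVP, and every other level here is a single point on those geometries. Two questions are open. What does going to each of the other levels do to the barrier? And what does each level give for the barrier and for the reaction energy? The level is B3LYP-D3(BJ)/def2-SVP in the gas phase, the energies are given in electronic energy and a barrier is counted from the separated molecules, unless something else is named.

Take the shifts in turn. For the opening single point, in electronic energy in the gas phase, the change from B3LYP-D3(BJ)/def2-SVP to B3LYP/def2-SVP//B3LYP-D3(BJ)/def2-SVP raises the barrier, counted from the separated molecules, by 6.3 kcal/mol. Next come two levels that share one functional and differ in basis set. With the first basis set, in electronic energy in the gas phase, the change from B3LYP-D3(BJ)/def2-SVP to M06-2X/6-31G(d)//B3LYP-D3(BJ)/def2-SVP raises the barrier, counted from the separated molecules, by 1.9 kcal/mol. With the second, in electronic energy in the gas phase, the change from B3LYP-D3(BJ)/def2-SVP to M06-2X/6-311+G(d,p)//B3LYP-D3(BJ)/def2-SVP raises the barrier, counted from the separated molecules, by 4.6 kcal/mol. The closing single point brings in another functional: in electronic energy in the gas phase, the change from B3LYP-D3(BJ)/def2-SVP to ωB97M-V/def2-TZVP//B3LYP-D3(BJ)/def2-SVP raises the barrier, counted from the separated molecules, by 4.9 kcal/mol.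

Now the barriers themselves, in the same order of levels. The starting point is a 6.7 kcal/mol barrier above the separated molecules, in electronic energy at B3LYP-D3(BJ)/def2-SVP in the gas phase. Beside it stands a 13.0 kcal/mol barrier above the separated molecules, in electronic energy at B3LYP/def2-SVP//B3LYP-D3(BJ)/def2-SVP in the gas phase. The pair of levels that share a functional gives an 8.6 kcal/mol barrier above the separated molecules, in electronic energy at M06-2X/6-31G(d)//B3LYP-D3(BJ)/def2-SVP in the gas phase and an 11.3 kcal/mol barrier above the separated molecules, in electronic energy at M06-2X/6-311+G(d,p)//B3LYP-D3(BJ)/def2-SVP in the gas phase. The closing single point gives an 11.6 kcal/mol barrier above the separated molecules, in electronic energy at ωB97M-V/def2-TZVP//B3LYP-D3(BJ)/def2-SVP in the gas phase.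

The reaction energies remain, again level by level. The geometry's own level gives a -52.1 kcal/mol reaction energy between the separate, relaxed molecules of the two sides, in electronic energy at B3LYP-D3(BJ)/def2-SVP in the gas phase. The opening single point gives a -46.6 kcal/mol reaction energy between the separate, relaxed molecules of the two sides, in electronic energy at B3LYP/def2-SVP//B3LYP-D3(BJ)/def2-SVP in the gas phase. The pair that shares a functional gives a -58.0 kcal/mol reaction energy between the separate, relaxed molecules of the two sides, in electronic energy at M06-2X/6-31G(d)//B3LYP-D3(BJ)/def2-SVP in the gas phase and a -51.3 kcal/mol reaction energy between the separate, relaxed molecules of the two sides, in electronic energy at M06-2X/6-311+G(d,p)//B3LYP-D3(BJ)/def2-SVP in the gas phase. The closing single point gives a -53.0 kcal/mol reaction energy between the separate, relaxed molecules of the two sides, in electronic energy at ωB97M-V/def2-TZVP//B3LYP-D3(BJ)/def2-SVP in the gas phase.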